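In `C[c:3]1[n:1][cH:4][c:7](N)[n:9]1N>>C[C:3]1=[N:1][CH:4]1/[C:7](N)=[N:9]/N`, the bond C3-C4 has to be made and the bond N9-C3 has to be broken. What is called its class here: steps of two public data sets, computed anew, whose bonds form, break and change in order between the same elements and in the same pattern as this one's. The reactant is an imidazole, a five-membered ring of three carbons and two nitrogens, and it is neutral, as is the product. Its ring runs from N9 to C3, on to N1, C4 and C7, and back to N9. C3 stands between the two ring nitrogens and carries a methyl group. N9 carries an amino group, which gives the molecule a nitrogen-nitrogen bond outside the ring. C7, the other ring neighbour of N9, carries a second amino group. C4 carries the one hydrogen on the ring, and N1 carries nothing beyond its two ring bonds. C3 and C4 have no bond to each other in the reactant; they share N1 as a neighbour. The bond N9-C3 joins the carbon with the methyl group to the nitrogen with the amino group, and it is a ring bond, so its loss opens the five-membered ring. The product is an azirine, with a new three-membered ring. Its atoms are C3, N1 and C4, and C3-C4 is the new bond. In that ring, C3-N1 rises to a double bond and C4-N1 drops to a single bond. C3 bears its methyl group, and C4 bears its hydrogen and an open chain through C7. Along that chain, C7-C4 drops to a single bond and N9-C7 rises to a double bond, so that C7 bears one amino group and N9, at the end of the chain, bears the other. Geometries from B3LYP-D3(BJ)/def2-SVP; on them electronic energies in the gas phase, barriers from the minimum at the reactant end of the path. The barrier of this step: 89.1 kcal/mol at B3LYP/def2-SVP; 89.7 kcal/mol at B3LYP-D3(BJ)/def2-SVP; the move, +0.6 kcal/mol. The class's own record, 52 steps computed alike: a median move of +0.2 kcal/mol, eight of ten from -0.2 kcal/mol to +0.5 kcal/mol: this step lies over the upper end of that span. A small median move, +0.2 kcal/mol: what counts on a next step of this class computed alike is the allowance, 0.4 kcal/mol around the barrier at B3LYP/def2-SVP with the median added: it held in eight of ten or more of these steps. On this step itself 89.1 kcal/mol with the median added gives 89.3 kcal/mol, 0.4 kcal/mol from the 89.7 kcal/mol at B3LYP-D3(BJ)/def2-SVP: within that allowance; the allowance is the longer of the span's two sides, so a step beyond the span's nearer end can still lie within the allowance; with nothing added the two barriers lie 0.6 kcal/mol apart; this step is itself among the 52 steps counted.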